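`C[c:2]1[n:1][n:9][n:7](-c2cccc(-c3ccccc3F)c2)[n:4]1`

C2-N1 and N7-N9 are the bonds that have to be broken, and the labelled reaction shows where each one sits: `C[c:2]1[n:1][n:9][n:7](-c2cccc(-c3ccccc3F)c2)[n:4]1>>C[C:2]#[N+:4][N-:7]c1cccc(-c2ccccc2F)c1.[N:1]#[N:9]`. The step drawn here, read from left to right, is a loss of dinitrogen from a 2,5-disubstituted tetrazole to a nitrile imine.

Start with the left-hand side. The starting material `C[c:2]1[n:1][n:9][n:7](-c2cccc(-c3ccccc3F)c2)[n:4]1` is a five-membered ring of one carbon and four nitrogens. Walking round the ring from the carbon gives C2, N1, N9, N7, N4 and back to C2. Two of these atoms carry a group: C2 bears a methyl group and N7 bears an aryl group. N1, N9 and N4 have their ring neighbours and nothing else. The aryl group is a phenyl ring joined to N7, and it carries a second phenyl ring at its meta position. That second ring has a fluorine on the carbon next to the link between the two rings. None of the aryl atoms carries a reaction label, and none of the aryl bonds changes in this step.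

Now the cuts. C2-N1 breaks, and N7-N9 breaks. Those two cuts take out N1 and N9, the pair of ring atoms that stands between C2 and N7. The pair leaves as `[N:1]#[N:9]`, and N9-N1 is drawn there as a triple bond. No new bond between two atoms appears anywhere in the drawing: every connection in the products is already present in the ring.

What stays behind is the open chain `C[C:2]#[N+:4][N-:7]c1cccc(-c2ccccc2F)c1`. Read from the methyl end it runs through C2, N4 and N7, with the methyl group still on C2 and the aryl group still on N7. C2-N4 is drawn there as a triple bond. C2 starts with three neighbours, the methyl carbon, N1 and N4, and ends with two, the methyl carbon and N4. N7 starts with three neighbours, N9, N4 and the aryl carbon, and ends with two, N4 and the aryl carbon. N4 carries a formal positive charge and N7 a formal negative charge, so the chain is neutral overall, as the starting ring is. One molecule goes in and two come out.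

At B3LYP-D3(BJ)/def2-SVP in the gas phase: electronic energies, counted from the minimum at the reactant end of the path; a bond's progress is the share made of its change in Wiberg bond order between the path's two ends. 39.4 kcal/mol up to the saddle point, +18.6 kcal/mol from end to end of the path. The saddle point in numbers: C2-N1 1.78 Å (bond order 0.54) and N7-N9 2.19 Å (bond order 0.31). There the two breaking bonds have come 68% of their way on the mean; in its class, 74 steps computed alike, the median is 68% and eight of ten lie between 67% and 71%: this step lies at that median. Up to a reaction energy of +20.4 kcal/mol, their median, these steps make up the less uphill half, with saddle points at a median of 68%; the other half at 69%: within a point of each other: in this class the two halves do not part; this step is of the less uphill half. From class to class: of the 87 classes computed alike, the third whose median reaction energies are the most downhill (-107.9 kcal/mol to -31.5 kcal/mol) has its classes' saddle points at a median of 27%, the middle third 39%, the third at the uphill end (-9.5 kcal/mol to +39.7 kcal/mol) 51%; this step's class, at +20.4 kcal/mol, is of the last third; for related steps textbooks know this direction, the more downhill the earlier the saddle point, as the Hammond postulate. In this step's class the bonds have come within 3 points of the class's median in eight of ten or more of the steps: so much to allow for on a next step of the class.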